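`C[C@@H:4]1[S:2][CH:6]=[C:1]1[N+](=O)[O-]>>C/[CH:4]=[C:1](\[N+](=O)[O-])[CH:6]=[S:2]`

`COc1ccc([C:1]2=[CH:6][S:2][C@@H:4]2C)cc1>>COc1ccc(/[C:1]([CH:6]=[S:2])=[CH:4]\C)cc1`

Read from left to right, both reactions drawn here are of one class: each is a four-electron ring opening of a 2H-thiete.

What stays the same in both reactions is the ring and the bond that opens it. In the nitro member and in the 4-methoxyphenyl member alike, the reactant is a four-membered ring of C1, C4, S2 and C6, with the sulfur between C4 and C6. C1 and C6 are joined by a double bond, C6 carries a hydrogen, and C4 carries a hydrogen and a methyl group. One bond breaks, S2-C4, and none forms. In the same step C6-C1 drops to a single bond, while S2-C6 and C1-C4 each rise to a double bond. The ring opens to a chain that runs S2, C6, C1, C4. Each product is a thioaldehyde at the C6 end, with the methyl group on C4 at the other end of the chain. The change from one member to the other lies on C1. In the nitro member C1 bears a nitro group, attached through its nitrogen. In the 4-methoxyphenyl member C1 bears a benzene ring, attached directly, with a methoxy group at the para position. C1 stands next to C4, one end of the breaking bond, and the group stays on C1 in the product.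

Either member's barrier starts from the reactant at its lowest located minimum; a gap is called only where it is larger than 1.0 kcal/mol; all barriers here are electronic energies in the gas phase; the geometries come from B3LYP-D3(BJ)/def2-SVP for both levels.

At B3LYP-D3(BJ)/def2-SVP the barrier is 20.4 kcal/mol for the nitro member and 22.3 kcal/mol for the 4-methoxyphenyl member: the nitro member has the lower barrier, by 1.9 kcal/mol.

At B3LYP-D3(BJ)/def2-TZVP one finds a barrier of 21.2 kcal/mol for the nitro member and of 22.1 kcal/mol for the 4-methoxyphenyl member: 0.9 kcal/mol apart, and so too close to call.

The barriers move by +0.8 kcal/mol for the nitro member and by -0.2 kcal/mol for the 4-methoxyphenyl member between B3LYP-D3(BJ)/def2-SVP and B3LYP-D3(BJ)/def2-TZVP; the 4-methoxyphenyl member's barrier less the nitro member's makes a gap of +1.9 kcal/mol before the change and of +0.9 kcal/mol after, a move of 1.0 kcal/mol.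

Among 114 counted pairs that 91 reactions of the class form, a gap moves by 0.3 kcal/mol in the median where a barrier moves by 0.2 kcal/mol (sizes alone), and by 0.6 kcal/mol or less in eight pairs of ten; the order that is called at B3LYP-D3(BJ)/def2-SVP, in 72 pairs, stands at B3LYP-D3(BJ)/def2-TZVP in 66, is turned round in none and is too close to call in 6; this pair is one of those counted.

With a further pair of the class in view, the gap at B3LYP-D3(BJ)/def2-TZVP is usually found within 0.6 kcal/mol of the gap at B3LYP-D3(BJ)/def2-SVP; a barrier's own median move, 0.2 kcal/mol, does not exceed a gap's 0.3 kcal/mol; these numbers are on the change of level alone, not on how true either level is.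

With 1.0 kcal/mol, the move of this pair's gap lies beyond the allowance of 0.6 kcal/mol; the nitro member has the lower barrier at B3LYP-D3(BJ)/def2-SVP; at B3LYP-D3(BJ)/def2-TZVP the two are too close to call.

How often such an estimate holds was counted on some computed cases of the class; for further cases it may hold less often.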